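`C=C/[CH:2]=[N+:9](\C)[CH2-:7].CO[C:8]#[C:4]C>>C=C[C@@H:2]1[N:9](C)[CH2:7][C:8](OC)=[C:4]1C`

`C=C/[CH:2]=[N+:9](\C)[CH2-:7].C[C:4]#[C:8]C(F)(F)F>>C=C[C@@H:2]1[N:9](C)[CH2:7][C:8](C(F)(F)F)=[C:4]1C`

The pair shown is made of two reactions of a single class: from left to right as drawn, a 1,3-dipolar cycloaddition of an azomethine ylide to an alkyne each time.

Both the methoxy member and the trifluoromethyl member start from the same azomethine ylide: N9 carries a methyl group and a formal positive charge, and it stands doubly bonded to C2, which bears a vinyl group, and singly bonded to C7, a methylene end with a formal negative charge. The alkyne on the left-hand side of each reaction has its triple bond between C4 and C8, and C4 bears a methyl group. On the right-hand side of each stands one neutral molecule with a ring of five atoms: C2, N9, C7, C8 and C4. The right-hand side has two bonds that the left-hand side lacks, C2-C4 and C7-C8. No bond between two atoms is gone altogether: C2-N9 drops to a single bond, C4-C8 is a double bond on the right-hand side, and the formal charges on N9 and C7 are gone. The one group that is changed sits on C8. In the methoxy member C8 carries a methoxy group through its oxygen atom, in the trifluoromethyl member a trifluoromethyl group through its carbon atom. C8 is itself an atom whose bonds change: on the left-hand side the group stands directly on this alkyne carbon, and on the right-hand side directly on the ring carbon that holds the new bond to C7 and the double bond to C4.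

Lower means more negative or less positive, and a lower member is named only where the two differ by more than 1.0 kcal/mol; the four reaction energies are electronic energies, computed at B3LYP-D3(BJ)/def2-SVP; the four numbers rest on the structures optimised in the gas phase; either member's reaction energy is a difference between the separate, relaxed molecules of the two sides: right-hand side less left-hand side.

For the reaction energy in the gas phase the calculation returns -83.7 kcal/mol for the methoxy member and -81.6 kcal/mol for the trifluoromethyl member; the difference comes to 2.1 kcal/mol, and the lower value belongs to the methoxy member.

In a conductor-like polarizable continuum model of toluene, -81.3 kcal/mol is computed as the reaction energy of the methoxy member, -79.2 kcal/mol as that of the trifluoromethyl member; the methoxy member's reaction energy is the lower of the two, by 2.1 kcal/mol.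

Subtracting the methoxy member's reaction energy from the trifluoromethyl member's gives the energy of a formal exchange: the trifluoromethyl member's reaction forwards, the methoxy member's backwards.

As the medium changes, the methoxy member's reaction energy shifts by +2.4 kcal/mol, the trifluoromethyl member's by +2.4 kcal/mol; the difference is +2.1 kcal/mol both times: unchanged to the tenth.

For 545 pairs from 374 reactions of the class, signs aside, the median is 2.3 kcal/mol for a reaction energy's shift and 0.4 kcal/mol for a difference's change, and 0.8 kcal/mol bounds the change in eight pairs out of ten; a lower member can be named in the gas phase in 468 pairs: in the conductor-like model of toluene the same member is lower in 462, the other in none, and the call is too close in 6; this pair is part of that count.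

Looking ahead to the next pair of this class, take the difference as it stands in the gas phase and use that value in the conductor-like model of toluene: eight pairs out of ten stay within 0.8 kcal/mol; the ranking is kept in 462 of 468 ranked pairs; for a single reaction energy the median shift is 2.3 kcal/mol, two times the difference's 0.4 kcal/mol or more; what is measured is the change of medium, not the error of the continuum model.

The rule holds exactly here: the difference is the same to the tenth at both settings; the ranking is the same both times: the methoxy member lies lower in the gas phase and in the conductor-like model of toluene.

How often such an estimate holds was counted on some computed cases of the class; for further cases it may hold less often.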